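Drawn out, `C=[N:6][CH:3]=C.C[N:5](C)[C:12]#N>>C=[CH:3][N:5](C)C.C=[N:6][C:12]#N` is the first reaction and `O=[CH:10]O.C=C[NH:9]O>>[H][H].C=C[N:9](O)[C:10](=O)O` is the second. Which carries the higher barrier, the swap of groups between the vinyl imine and dimethyl cyanamide, or the coupling of formic acid to the vinyl hydroxylamine that sheds a hydrogen molecule, and does that order stay put all the way from the electronic barrier to the free-energy barrier?

A synthetic chemist reads a scheme atom by atom, so that is the way in. Take the first reaction's two molecules in turn. The vinyl imine `C=[N:6][CH:3]=C` is an open chain of four heavy atoms. A methylene end is double-bonded to N6, N6 is singly bonded to C3, and C3 is double-bonded to a methylene end of its own. The chain carries five hydrogens, all of them on carbon: two on each methylene end and one on C3. There is no ring in it and no formal charge. Dimethyl cyanamide, `C[N:5](C)[C:12]#N`, has N5 as its hub. Two methyl groups sit on N5, and the third bond from N5 goes to C12, the carbon of the cyano group. The six hydrogens of this molecule all belong to the two methyl groups, and the chain ends in the nitrogen that is triply bonded to C12.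

Four bonds change in the step. C3-N6 breaks, N5-C12 breaks, N5-C3 forms and C12-N6 forms. Read the labels and each of the four joins a carbon to a nitrogen: two carbon-nitrogen single bonds are lost and two carbon-nitrogen single bonds are made. In plain terms the partners trade ends. The dimethylamino group goes from C12 to C3, and the cyano group goes to N6, taking the place of the vinyl group.

What stands at the end is `C=[CH:3][N:5](C)C`, a vinyl group on N5 with both methyl groups still in place, and `C=[N:6][C:12]#N`, a methylene end double-bonded to N6 with the cyano group now on that same nitrogen. Neither product was in the flask drawing at the start: the vinyl group has a new nitrogen on it, and the methylene imine has a new partner. The carbon-carbon double bond, the carbon-nitrogen double bond and the triple bond of the cyano group are drawn alike on both sides, and every hydrogen stays on the carbon that held it. At the transition state the reacting atoms form a ring of four atoms, and going round it one meets N5, C3, N6 and C12.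

The second reaction is built from other parts. Formic acid, `O=[CH:10]O`, has C10 at its centre, bearing a double-bonded oxygen, a hydroxyl group and H10. It has two hydrogens in all, H10 and the one on the hydroxyl group. The vinyl hydroxylamine, `C=C[NH:9]O`, has N9 at its centre, bearing a vinyl group, a hydroxyl group and H9. It has five hydrogens: three on the vinyl group, one on the hydroxyl group, and H9 on N9. Oxygen appears in both of these molecules, and the drawing of the first reaction has none.

Again four bonds change. C10-H10 breaks, N9-H9 breaks, H9-H10 forms and N9-C10 forms. Three of the four end at a hydrogen atom; the remaining one, N9-C10, joins a nitrogen to a carbon. In plain terms, formic acid gives up H10, the hydroxylamine gives up H9, the two hydrogens pair off, and the two heavy atoms left open join up.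

What stands at the end is `[H][H]`, a hydrogen molecule held by the one new bond H9-H10, and `C=C[N:9](O)[C:10](=O)O`. In that molecule N9 still bears its vinyl group and its hydroxyl group. C10, with its double-bonded oxygen and its hydroxyl group, has taken the place of H9, and a carboxyl group now stands on N9. Both hydroxyl hydrogens and the three vinyl hydrogens stay where they were. At the transition state the reacting atoms again form a ring of four atoms, and going round it one meets H9, H10, C10 and N9.

Laid side by side, the two drawings share an outline. Each takes two molecules in and gives two out. Each breaks two bonds and forms two, through a ring of four atoms. Each also has a vinyl group on nitrogen among its starting molecules, though in the first reaction the bond from that group to its nitrogen breaks, and in the second reaction the vinyl group is a bystander. Much else does not line up. The first reaction holds nine heavy atoms, carbon and nitrogen alone, and the second holds seven, with oxygen among them. Both products of the first reaction carry heavy atoms, while one product of the second reaction is made of hydrogen alone. Held up against each other, one or more of the bonds that form or break in the second reaction end at a hydrogen atom, in the first reaction none does; both start from two molecules and end as two; the two are paired because their electronic barriers lie within 5.0 kcal/mol, their heavy atoms within three, they share no molecule and are not of one class. All barriers here stand at ωB97M-V/def2-TZVP on geometries from B3LYP-D3(BJ)/def2-SVP in the gas phase; each barrier is counted from the separated molecules. A frequency calculation at B3LYP-D3(BJ)/def2-SVP gives the zero-point and thermal terms; the temperature is 298.15 K. The first reaction's barrier in kcal/mol: electronic energy 68.6; with zero-point energy 69.0; enthalpy 68.1; free energy (harmonic, 1 atm) 82.0; free energy (low modes after Grimme, 1 M) 80.4. The barrier of the second reaction, kind by kind, in kcal/mol: 70.2 (electronic energy), 66.6 (with zero-point energy), 65.8 (enthalpy), 78.6 (free energy, harmonic, 1 atm), 76.9 (free energy, low modes after Grimme, 1 M). At 298.15 K a move of the standard state from 1 atm to 1 M takes 1.9 kcal/mol (RT ln 24.46) off both free-energy barriers: two molecules become one saddle point in each reaction. The low modes' treatment after Grimme moves the first reaction's barrier by +0.3 and the second's by +0.2 kcal/mol in the last step, apart from the standard state. In electronic energy the second reaction's barrier is the higher by 1.6 kcal/mol; in free energy (low modes after Grimme, 1 M) the first reaction's is, by 3.5 kcal/mol: the order has turned round. Zero-point energy changes the first reaction's barrier less the second's by +4.0, the step to enthalpy by -0.1, the step to free energy by +1.1 and the last step by +0.1 kcal/mol: +5.1 kcal/mol in all, from -1.6 kcal/mol in electronic energy to +3.5 kcal/mol in free energy (low modes after Grimme, 1 M); a plus raises the first reaction's barrier against the second's. The largest of the four parts is that of zero-point energy; in 81 of every 100 pairs of this kind (a hydrogen at the changing bonds in one reaction alone; both from two molecules to two) drawn as this one is, computed alike, in which one step leads at all, the same step leads. With zero-point energy the second reaction's barrier changes by -3.6 and the first reaction's by +0.4 kcal/mol: the lower step, by 4.0 kcal/mol, is the second reaction's.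

C10-H10 is the bond that joins the carbon of formic acid to the hydrogen it carries beside its double-bonded oxygen and its hydroxyl group. Go through the drawings hydrogen by hydrogen, and above 2,500 cm-1 the first reaction has eleven modes in the two separate molecules and eleven at the saddle point, the second seven and five; in both the first count equals the number of bonds to hydrogen atoms; C10-H10 and N9-H9, the two bonds to hydrogen that break in the second reaction, stand beside two such modes that are missing at its saddle point; the first reaction has no bond to hydrogen that breaks and keeps every such mode. With the stretches of the bonds to hydrogen held apart from everything else, of the two zero-point steps the modes above 2,500 cm-1 give +0.6 in the first reaction and -9.6 kcal/mol in the second, 10.2 kcal/mol apart, the lower in the second reaction; all other modes together give -0.2 in the first and +6.0 kcal/mol in the second. For the imine swap and the formic acid coupling, with hydrogen at the changing bonds of the coupling alone, as in 88 of 100 pairs of this kind, the reaction with a hydrogen among the atoms whose bonds form or break has the lower zero-point step; this share is counted over all pairs of the kind, and asks only which zero-point step is the lower. The modes above 2,500 cm-1 are the stretches of the bonds to hydrogen; in the second reaction the two bonds to hydrogen that break have no such stretch at the saddle point, and these stretches' zero-point energy comes off the barrier; of the 10.2 kcal/mol that the modes above 2,500 cm-1 put between the two zero-point steps, all other modes together take back 6.2 kcal/mol.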